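`CC(C)[C@@H:9](C(=O)N(C)C)[C:3](=O)[N:2]=[N+:6]=[N-:5]`

The reactant is an acyl azide built on a stereocentre: C9 bears a hydrogen, an isopropyl group, a dimethylamide group and the carbonyl carbon C3. C3 carries a doubly bonded oxygen and is joined to N2, the nitrogen at the carbon end of the unbranched azide chain N2, N6, N5. The step as drawn is `CC(C)[C@@H:9](C(=O)N(C)C)[C:3](=O)[N:2]=[N+:6]=[N-:5]>>CC(C)[C@@H:9](C(=O)N(C)C)[N:2]=[C:3]=O.[N:6]#[N:5]`. As drawn, from left to right, this step is a Curtius rearrangement. A single reactant gives two products. In the reactant, N2 is bonded to C3 by a single bond and to N6 by a double bond, and N6 is doubly bonded to N5; N6 bears a formal positive charge and N5 a formal negative charge. Two bonds break: C9-C3, which joins the stereocentre to the carbonyl carbon, and N2-N6, which joins the nitrogen on C3 to the central nitrogen of the chain. One bond forms, C9-N2, which places the stereocentre on nitrogen. In the same step C3-N2 rises to a double bond and N6-N5 rises to a triple bond. The hydrogen, the isopropyl group and the dimethylamide group stay on C9, with no change to any bond within them, and the labelled structures draw N2 in the place that C3 held, with the same arrangement of neighbours. The new organic product, `CC(C)[C@H:9]([N:2]=[C:3]=O)C(=O)N(C)C`, is an isocyanate: N2 now bears C9 and a double bond to C3, and C3 bears two double bonds, one to N2 and one to its oxygen. N6 and N5 depart as dinitrogen, `N#N`, and both formal charges are gone. The geometries come from B3LYP-D3(BJ)/def2-SVP; the barriers, electronic energies in the gas phase, count from the reactant at its lowest located minimum. 37.6 kcal/mol at B3LYP-D3(BJ)/def2-SVP, 32.7 kcal/mol at B3LYP-D3(BJ)/def2-TZVP: this step's barrier moves by -4.9 kcal/mol between the two. Its class, 203 steps computed alike, has a median of -5.7 kcal/mol for that change, with eight of ten from -6.8 kcal/mol to -5.2 kcal/mol: this step lies over the upper end of that span. What to allow for on a next step of this class computed alike: 1.1 kcal/mol around the barrier at B3LYP-D3(BJ)/def2-SVP with the class's median added, as in eight of ten or more of these steps. For this step the sum is 31.9 kcal/mol and the barrier at B3LYP-D3(BJ)/def2-TZVP 32.7 kcal/mol: 0.8 kcal/mol apart, within the allowance.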